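In `CC(C)(OC(F)(F)F)[C:6]#[CH:8].C[S:9][OH:4]>>CC(C)(OC(F)(F)F)[C:6](=[CH2:8])[S@@:9](C)=[O:4]` two bonds have to be made, C8-H4 and C6-S9, and one has to be broken, O4-H4. The step drawn here, read from left to right, is a syn addition of a sulfenic acid to an alkyne over five centres, giving the vinyl sulfoxide. Partner A is `[CH:8]#[C:6]C(C)(C)OC(F)(F)F`, which bears C6 and C8, and partner B is `C[S:9][OH:4]`, which bears O4, H4 and S9.

C6 carries the carbon with the two methyl groups and the trifluoromethoxy group, and C8 bears its hydrogen. H4 has to pass from O4 to C8, and S9 has to bind C6. The drawn product shows C8-C6 and S9-O4 as double bonds.

How long are the three bonds at the saddle point, and what kind of point is it? The optimised structure has C8-H4 at 1.52 Å and C6-S9 at 2.34 Å and O4-H4 at 1.11 Å at the transition state, with a single imaginary frequency of 496i cm-1.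

How far has each new bond come? The bond orders are of Wiberg's kind, in the IAO basis and the charges are IAO charges, at B3LYP-D3(BJ)/def2-SVP. In the calculation, C6-S9 has covered 47% of the way to its product bond order at the transition state, and C8-H4 has covered 32% of the way to its product bond order. C6-S9 is further along than C8-H4 at the transition state.

Do the two bonds at H4 change apart or as a pair? Along the path O4-H4 and C8-H4 change together.

Where between reactant and product does this structure lie, and does the path pause on the way? On average the three forming and breaking bonds stand at 37% of their change in bond order at the transition state, and the transition state is early. The path runs in one stage.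

Which partner gives electrons as the bonds change? Partner B has given up 0.21 e of charge at the transition state, and partner A has taken up 0.21 e of charge at the transition state. Among the frontier orbitals, the gap from the HOMO of partner B to the LUMO of partner A at B3LYP-D3(BJ)/def2-SVP, 6.4 eV, is smaller than the gap from the HOMO of partner A to the LUMO of partner B at B3LYP-D3(BJ)/def2-SVP, 7.8 eV.

What does it cost to bend each partner into shape, and what comes back? Unless something else is named, an energy here is an electronic energy at ωB97M-V/def2-TZVP on geometries from B3LYP-D3(BJ)/def2-SVP in the gas phase and a barrier is counted from the separated molecules. The electronic distortion energy of partner B at B3LYP-D3(BJ)/def2-SVP in the gas phase, 13.0 kcal/mol, is smaller than that of partner A, 20.3 kcal/mol. Set against that stands an electronic interaction energy of -31.4 kcal/mol between the two distorted partners at the transition state at B3LYP-D3(BJ)/def2-SVP in the gas phase.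

How high is the barrier? The calculation gives an 8.7 kcal/mol barrier above the separated molecules, in electronic energy at ωB97M-V/def2-TZVP//B3LYP-D3(BJ)/def2-SVP in the gas phase.

Where does the step end? The step closes with a reaction energy that comes to -32.4 kcal/mol between the separate, relaxed molecules of the two sides, in electronic energy at ωB97M-V/def2-TZVP//B3LYP-D3(BJ)/def2-SVP in the gas phase.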